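What happens, bond by bond, when these two molecules join into a ring?

Read the groups off the drawing: `Br[C:6](=[CH2:2])[CH:3]=[O:4].CC(C)O[CH:5]=[C:8](C)C>>CC(C)O[C@@H:5]1[O:4][CH:3]=[C:6](Br)[CH2:2][C:8]1(C)C`. On one partner, C6 carries the bromine and is double-bonded to the methylene carbon C2. C6 is also joined to C3, an aldehyde carbon double-bonded to O4. On the other partner, C5 carries the isopropoxy group through its oxygen and is double-bonded to C8, which carries two methyl groups. Two bonds form, C2-C8 and O4-C5. C6-C3 rises to a double bond, C2-C6 drops to a single bond, C3-O4 drops to a single bond and C8-C5 drops to a single bond. The product as drawn holds a six-membered ring.

As drawn, from left to right, this step is a hetero-Diels-Alder reaction of a heterodiene with an alkene.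

From these structures the forecaster reasoned that the isopropoxy group would push electron density onto C8. The forecaster expected the bromine on C6 to withdraw density and leave C2 as the electrophilic end. The forecaster concluded that C2-C8 should change before O4-C5, with O4 closing onto C5 only once positive character had gathered there. The forecaster pictured a single stage with no intermediate on the way. That strong pairing of the two partners should place the transition state early. The forecaster expected the quaternary center forming at C8 to raise the barrier somewhat.

For the path itself, unless something else is named, barriers are counted from the complex of the two partners and given in electronic energy, in the gas phase, at B3LYP-D3(BJ)/def2-SVP. The path computed for this step runs through the exo saddle point. Throughout, by bond order is meant the Wiberg bond order in the IAO basis.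

Start with C2-C8 and O4-C5: at 2% of the stretch of the path in which the bonds change, the electronic energy at B3LYP-D3(BJ)/def2-SVP in the gas phase is 6.3 kcal/mol above the complex of the two partners, with C2-C8 at 2.58 Å (bond order 0.08), O4-C5 at 2.72 Å (0.03).

Where does the transition state lie? The transition state comes at 35% of the stretch of the path in which the bonds change. The blind forecast that the transition state would be early holds: judged by how far the bond changes have come at the transition state, 34% on average (under 40% early, over 60% late), the transition state is early; the per cent of the stretch says where it lies on the way, which is another measure.

How high is that point? The climb comes out as a barrier of 19.2 kcal/mol in electronic energy above the complex of the two partners at ωB97M-V/def2-TZVP//B3LYP-D3(BJ)/def2-SVP in the gas phase. On the path's own footing the calculation shows a barrier of 14.7 kcal/mol in electronic energy above the complex of the two partners at B3LYP-D3(BJ)/def2-SVP in the gas phase. The blind forecast of 16.0 kcal/mol for the barrier in electronic energy above the complex of the two partners at B3LYP-D3(BJ)/def2-SVP in the gas phase turned out 1.3 kcal/mol too high, which counts as a hit.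

Do the two new bonds change together or one after the other? The blind forecast that C2-C8 would change before O4-C5 along the path holds: along the path C2-C8 changes before O4-C5. C2-C8 has made half of its change by 35% of the stretch of the path in which the bonds change, and O4-C5 has made half of its change by 69% of that stretch.

Return to C2-C8 and O4-C5: at 97% of the stretch of the path in which the bonds change, the electronic energy at B3LYP-D3(BJ)/def2-SVP in the gas phase is 12.4 kcal/mol below the complex of the two partners, with C2-C8 at 1.55 Å (bond order 0.95), O4-C5 at 1.58 Å (0.79). From the point at 97% of that stretch the energy has 16.1 kcal/mol yet to fall to the minimum at the product end of the path. The calculation gives a -28.5 kcal/mol reaction energy in electronic energy between the minima at the two ends of the path at B3LYP-D3(BJ)/def2-SVP in the gas phase.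

And the path as a whole? The blind forecast that the path would run in one stage holds: the path runs in one stage.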